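In `COC(=O)[c:8]1c(=O)o[cH:9][cH:4][cH:3]1.N#CC[CH:2]=[CH2:5]>>COC(=O)[C@:8]12C(=O)O[C@H:9]([CH:4]=[CH:3]1)[CH2:5][C@@H:2]2CC#N` the bonds to be made are C8-C2 and C9-C5, and none has to be broken. The step drawn here, read from left to right, is a Diels-Alder reaction of a 2-pyrone with an alkene. The diene `COC(=O)[c:8]1[cH:3][cH:4][cH:9]oc1=O` is a six-membered ring of five carbons and one oxygen, in which a lactone carbonyl carbon stands between the ring oxygen and C8. C8 bears the methyl ester group and is joined to C3 on its other ring side. C9, at the other end of the diene, bears one hydrogen and the ring oxygen. C3 and C4, between these two ends, carry one hydrogen each. The alkene `[CH2:5]=[CH:2]CC#N` has a methylene end, C5, and its other carbon, C2, bears one hydrogen and a cyanomethyl group. The drawing pairs the carbon with the cyanomethyl group with the ester-bearing end of the diene, and the methylene end with the end that bears the ring oxygen. In the diene, C8-C3 and C4-C9 each drop to a single bond and C3-C4 rises to a double bond; in the alkene, C2-C5 drops to a single bond. New in the product `COC(=O)[C@:8]12[CH:3]=[CH:4][C@H:9]([CH2:5][C@@H:2]1CC#N)OC2=O` is a six-membered carbocycle, spanned by the lactone bridge between C8 and C9. C8 is now a quaternary carbon, C9 has C5 as a new neighbour, and C2 has C8. One level throughout, B3LYP-D3(BJ)/def2-SVP, gas phase, geometries and harmonic frequencies included; in this class two molecules meet at the saddle point; each barrier is taken from the separated molecules. At absolute zero the vibrations still hold energy, the zero-point energy; its change up to the saddle point corrects the electronic barrier. This step has an electronic barrier of 13.3 kcal/mol; with zero-point energy it stands at 14.9 kcal/mol: a correction of +1.6 kcal/mol. 180 of this class's steps give a median correction of +1.5 kcal/mol; their middle four fifths span +1.3 kcal/mol to +1.7 kcal/mol; the step told here lies inside that range. For a further step of the class: its electronic barrier plus 1.5 kcal/mol, margin 0.2 kcal/mol: enough in at least four of five counted steps. This step's own sum, 14.8 kcal/mol, misses the computed 14.9 kcal/mol by 0.1 kcal/mol: inside the margin.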